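The forecaster thought at once of a ring-forming addition of a three-nitrogen chain across a plain terminal double bond. As drawn, partner A is `N#CC[N:7]=[N+:4]=[N-:2]`, which bears N2, N4 and N7, and partner B is `[CH2:3]=[CH:1]CCC`, which bears C1 and C3. Two bonds form: N7-C3 closes between the nitrogen that bears the cyanomethyl group and the methylene end of the alkene, and N2-C1 closes between the free end of the nitrogen chain and the carbon that bears the propyl group. The product `CCC[C@H]1CN(CC#N)N=N1` is a five-membered ring. The whole change is `N#CC[N:7]=[N+:4]=[N-:2].CCC[CH:1]=[CH2:3]>>CCC[C@@H:1]1[N:2]=[N:4][N:7](CC#N)[CH2:3]1`.

The forecaster reasoned that both new bonds would close in a single step, with the two ends of the nitrogen chain electronically unlike and the alkene unsymmetrical. It reasoned that the cyano-bearing arm would pull the frontier orbitals of the nitrogen chain down, and that the propyl group would make the alkene a slightly better giver of electrons. From its view of the orbital coefficients it expected the bond to the methylene end to be somewhat the shorter of the two at the saddle point, with the other one a little longer. An alkene with no activating group should react sluggishly, the forecaster argued, and the loss of free motion when two molecules become one should add a penalty in free energy. That was the reasoning by which it guessed its barrier. The forecaster judged that the forming bonds would still be long at the top of the climb, yet within bonding range. Weighing that against a ring closure that it expected to release energy, it guessed a saddle point of central character.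

Now to the geometry of the saddle point, where the reacting atoms form a ring of five. The optimised structure has an N7-C3 distance of 2.19 Å at the transition state. On this contact, the forecast of 2.18 Å for N7-C3 came out 0.01 Å too short, which counts as a hit. The other new bond comes with an N2-C1 distance of 2.17 Å. The forecast of 2.30 Å for N2-C1 came out 0.13 Å too long, which counts as a hit. For scale, the finished ring has an N7-C3 distance of 1.46 Å at the product end of the path and an N2-C1 distance of 1.49 Å. The motion over the top belongs to a single imaginary frequency of 391i cm-1, and the path runs in one stage.

What does it take to bring the two molecules into that shape? A word on conventions: energies are given in free energy (harmonic, 1 M) at ωB97M-V/def2-TZVP//B3LYP-D3(BJ)/def2-SVP in the gas phase, unless something else is named, and a barrier is counted from the separated molecules. Splitting the electronic barrier into its parts, the 21.5 kcal/mol of electronic energy to distort partner A, the 6.1 kcal/mol of electronic energy to distort partner B and the electronic interaction energy of -15.9 kcal/mol between them add up to the barrier of 11.7 kcal/mol in electronic energy above the separated molecules at B3LYP-D3(BJ)/def2-SVP in the gas phase. Between the two molecules, the electronic distortion energy of partner A at B3LYP-D3(BJ)/def2-SVP in the gas phase, 21.5 kcal/mol, is larger than that of partner B, 6.1 kcal/mol. On the orbital side, the gap from the HOMO of partner A to the LUMO of partner B at B3LYP-D3(BJ)/def2-SVP, 8.3 eV, is larger than the gap from the HOMO of partner B to the LUMO of partner A at B3LYP-D3(BJ)/def2-SVP, 5.4 eV. For the bookkeeping of electrons, the bond orders are of Wiberg's kind, in the IAO basis and the charges are IAO charges, at B3LYP-D3(BJ)/def2-SVP. By that count partner A has taken up 0.08 e of charge at the transition state.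

The ring closure itself comes out with a -19.1 kcal/mol reaction energy in free energy (harmonic, 1 M) between the separate, relaxed molecules of the two sides at ωB97M-V/def2-TZVP//B3LYP-D3(BJ)/def2-SVP in the gas phase. The number that a chemist wants next is the barrier, and the calculation gives a barrier of 29.5 kcal/mol in free energy (harmonic, 1 M) above the separated molecules at ωB97M-V/def2-TZVP//B3LYP-D3(BJ)/def2-SVP in the gas phase. Set against this value, the blind forecast of 32.0 kcal/mol for the barrier in free energy (harmonic, 1 M) above the separated molecules at ωB97M-V/def2-TZVP//B3LYP-D3(BJ)/def2-SVP in the gas phase came out 2.5 kcal/mol too high.

What remains is how far the bonding has come at the top. The old bonds can be read alongside the new ones: the alkene shows a bond order of 1.57 for C3-C1 at the transition state, and the nitrogen chain shows a bond order of 1.38 for N7-N4 and a bond order of 2.14 for N4-N2. For the new bonds, on average the two forming bonds stand at 33% of their change in bond order. As to where the saddle point lies along the way, the blind forecast that the transition state would be central does not hold: the saddle point is early.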